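`CC(C)(C)[CH:6]=[C:2]=O.CC(C)[CH:9]=[O:5]`

Question: what does exchanging the tert-butyl group on C6 for a fluoro group do to the barrier of the addition of a ketene to the aldehyde `CC(C)[CH:9]=[O:5]`, and to the transition state of that addition?

In `CC(C)(C)[CH:6]=[C:2]=O` the tert-butyl group sits on C6, the terminal carbon of the ketene, and in `O=[C:2]=[CH:6]F` the fluoro group sits on that same atom. C2, the central carbon, is bonded to C6 and carries the ketene oxygen. On the partner, C9 is the carbonyl carbon, bears an isopropyl group and is double-bonded to O5. Two bonds form, C6-C9 and C2-O5, and the group that varies stands on an atom of C6-C9 itself. C6-C2 and C9-O5 each drop to a single bond. The product, `CC(C)[C@@H]1OC(=O)[C@H]1C(C)(C)C` for the tert-butyl member and `CC(C)[C@@H]1OC(=O)[C@H]1F` for the fluoro member, has a four-membered ring.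

From the structures one would expect the fluoro group to draw electron density out of the cumulated system and to make C2 a better acceptor for O5. The forecaster reasoned that the tert-butyl group would push density the other way and would get in the way of the isopropyl group on C9. The forecaster concluded that the fluoro member would have the lower barrier, and it guessed a figure for the gap.

The level is ωB97M-V/def2-TZVP//B3LYP-D3(BJ)/def2-SVP in the gas phase and the energies are given in electronic energy, unless something else is named; a barrier is counted from the separated molecules. The blind forecast that the fluoro member would have the lower barrier holds: the barrier in electronic energy above the separated molecules at ωB97M-V/def2-TZVP//B3LYP-D3(BJ)/def2-SVP in the gas phase for the tert-butyl member, 22.3 kcal/mol, is higher than that for the fluoro member, 11.3 kcal/mol. On the size of the gap, the blind forecast of 7.0 kcal/mol for the gap by which the fluoro member would lie below the other, both barriers taken in electronic energy above the separated molecules at ωB97M-V/def2-TZVP//B3LYP-D3(BJ)/def2-SVP in the gas phase, came out 4.0 kcal/mol too small. In the calculation, the barrier in electronic energy above the separated molecules at ωB97M-V/def2-TZVP//B3LYP-D3(BJ)/def2-SVP in the gas phase of the tert-butyl member lies 11.0 kcal/mol above that of the fluoro member.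

Now the transition state of each member. Charges are IAO charges and bond orders are Wiberg bond orders in the IAO basis, at B3LYP-D3(BJ)/def2-SVP. The varied group stands on C6. The bond to look at next is C6-C9: the share of its change in bond order that C6-C9 has made at the transition state of the fluoro member, 23%, is smaller than that at the transition state of the tert-butyl member, 30%. Then C2-O5, the other new bond: the share of its change in bond order that C2-O5 has made at the transition state of the tert-butyl member, 44%, is larger than that at the transition state of the fluoro member, 37%. The transition state is early in both members.

The charges can be taken atom by atom. On C6, the atom that carries the varied group, the charge on C6 at the transition state of the fluoro member, -0.05 e, is more positive than that at the transition state of the tert-butyl member, -0.31 e. On C2, its neighbour in the ketene, the charge on C2 at the transition state of the tert-butyl member, 0.44 e, is more positive than that at the transition state of the fluoro member, 0.41 e. The aldehyde atoms come next: the charge on O5 at the transition state of the tert-butyl member, -0.38 e, is more negative than that at the transition state of the fluoro member, -0.35 e, and the charge on C9 at the transition state of the fluoro member, 0.23 e, and that at the transition state of the tert-butyl member, 0.23 e, are about the same.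

At the end of the step, the reaction energy in electronic energy between the separate, relaxed molecules of the two sides at ωB97M-V/def2-TZVP//B3LYP-D3(BJ)/def2-SVP in the gas phase for the tert-butyl member, -36.3 kcal/mol, is higher than that for the fluoro member, -45.8 kcal/mol. Finally, at the geometry level, the barrier in electronic energy above the separated molecules at B3LYP-D3(BJ)/def2-SVP in the gas phase for the tert-butyl member, 18.8 kcal/mol, is higher than that for the fluoro member, 8.0 kcal/mol.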